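Start with what you can read off the drawings. You have one diene, `F[C:2]([CH:7]=[CH2:1])=[CH2:6]`, with a fluorine on C2, and two aldehydes, `CN(C)C(=O)C[CH:3]=[O:4]` and `Fc1c(F)c(F)c(C[CH:3]=[O:4])c(F)c1F`. What sits on the reacting atoms? C3 carries O4, a hydrogen and a methylene, and that methylene carries the group you vary: dimethylcarbamoyl in one member, pentafluorophenyl in the other.

The reaction as drawn for the dimethylcarbamoyl member is `F[C:2]([CH:7]=[CH2:1])=[CH2:6].CN(C)C(=O)C[CH:3]=[O:4]>>CN(C)C(=O)C[C@@H:3]1[CH2:1][CH:7]=[C:2](F)[CH2:6][O:4]1`. Two bonds form, C1-C3 and C6-O4, and the ring that closes has six atoms. C7-C2 rises to a double bond, while C1-C7, C2-C6 and C3-O4 drop to single bonds. Where does the change sit, then? Neither group stands on an atom that gains or loses a bond. Each stands on the methylene joined to C3.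

What would you expect from the structures alone? The forecaster reasoned that the five fluorines would drain the ring and the methylene. It expected the aldehyde carbonyl there to become a better acceptor. It thought the nitrogen lone pair would feed the amide carbonyl and weaken that group's pull on the aldehyde. The forecaster concluded that the pentafluorophenyl member would have the lower barrier and guessed the size of the gap.

Unless the sentence names something else, read every energy as electronic energy at ωB97M-V/def2-TZVP on geometries from B3LYP-D3(BJ)/def2-SVP in the gas phase and every barrier as measured from the separated molecules. Each member's transition state is the exo one; the endo paths are not compared here. The blind forecast that the pentafluorophenyl member would have the lower barrier does not hold: the barrier in electronic energy above the separated molecules at ωB97M-V/def2-TZVP//B3LYP-D3(BJ)/def2-SVP in the gas phase for the pentafluorophenyl member, 30.3 kcal/mol, is higher than that for the dimethylcarbamoyl member, 26.5 kcal/mol. As for the size of the gap, the blind forecast of 1.5 kcal/mol for the gap by which the pentafluorophenyl member would lie below the other, both barriers taken in electronic energy above the separated molecules at ωB97M-V/def2-TZVP//B3LYP-D3(BJ)/def2-SVP in the gas phase, came out 5.3 kcal/mol too large.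

What does the swap of groups do to the barrier, counted from one member to the other? The barrier in electronic energy above the separated molecules at ωB97M-V/def2-TZVP//B3LYP-D3(BJ)/def2-SVP in the gas phase of the pentafluorophenyl member lies 3.8 kcal/mol above that of the dimethylcarbamoyl member.

Now look inside each transition state. For what comes next, the charges are IAO charges and the bond orders are of Wiberg's kind, in the IAO basis, at B3LYP-D3(BJ)/def2-SVP. Where does each member stand along its path? The transition state is central in both members.

The varied group hangs on the methylene beside C3. You ask next about the carbon end, the new bond C1-C3, and about the carbons at the termini. The two members are about the same in the mean share of their change in bond order that the two forming bonds have made, the charge on C1, the charge on C6, the charge on C3 and the synchronicity, all at the transition state.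

What of the oxygen end, where C6-O4 forms? The charge on O4 at the transition state of the dimethylcarbamoyl member, -0.46 e, is more negative than that at the transition state of the pentafluorophenyl member, -0.43 e.

Where does the step end? The reaction energy in electronic energy between the separate, relaxed molecules of the two sides at ωB97M-V/def2-TZVP//B3LYP-D3(BJ)/def2-SVP in the gas phase for the dimethylcarbamoyl member, -26.8 kcal/mol, and that for the pentafluorophenyl member, -27.0 kcal/mol, are about the same.

Finally, set a second pair of barriers beside the first: the barrier in electronic energy above the separated molecules at B3LYP-D3(BJ)/def2-SVP in the gas phase for the dimethylcarbamoyl member, 19.8 kcal/mol, is lower than that for the pentafluorophenyl member, 24.4 kcal/mol.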